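Two new bonds have to be made in `CC[C:8]#[N+:7][O-:3].COC(=O)[C:6](SC)=[CH2:1]>>CC[C:8]1=[N:7][O:3][CH2:1][C@@:6]1(SC)C(=O)OC`: C8-C6 forms and O3-C1 forms, and no bond breaks outright as drawn. Two drawn bonds change their multiplicity in the same step: C6-C1 drops to a single bond, and C8-N7 drops to a double bond from the triple bond of the reactant.

Take the partners in turn. The nitrile oxide `CC[C:8]#[N+:7][O-:3]` is a chain of three heavy atoms, C8, N7 and O3, with an ethyl group on C8, a formal positive charge on N7 and a formal negative charge on O3. The two ends of that chain are C8 and O3, and each of them takes on a new neighbour. The other partner, the alkene `[CH2:1]=[C:6](SC)C(=O)OC`, has a methylene end, C1, which bears two hydrogen atoms, and a substituted end, C6, which carries both the methylthio group and the methyl ester group.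

Pairing the ends gives the connectivity as drawn: C8 is joined to C6 and O3 to C1, so a ring closes. The product `CC[C:8]1=[N:7][O:3][CH2:1][C@@:6]1(SC)C(=O)OC` holds a five-membered ring, and going round it one meets C8, N7, O3, C1 and C6 in that order. The ethyl group stays on C8. C6 now has four different neighbours, namely C8, C1, the sulfur of the methylthio group and the carbonyl carbon of the ester group, and it is drawn with one configuration. The formal charges on N7 and O3 are absent from the product.

At the saddle point of this step, the reacting atoms form a ring of five atoms. What does it cost to reach that saddle point?

No structure was relaxed in a solvent: each number there rests on single points at the gas-phase geometries and is set against the gas phase; energies are electronic, at B3LYP-D3(BJ)/def2-SVP, the barrier counted from the complex of the two partners; 0.5 kcal/mol or less counts as about the same. The calculation finds a barrier of 14.9 kcal/mol in the gas phase for this addition. With the conductor-like model, acetonitrile raises the barrier by 0.3 kcal/mol; toluene raises it by 0.2 kcal/mol: both count as about the same as in the gas phase. With SMD, acetonitrile raises the barrier by 0.3 kcal/mol; toluene raises it by 0.5 kcal/mol: both count as about the same as in the gas phase. The conductor-like model and SMD lie within 0.5 kcal/mol of each other in the barrier, for each solvent. By charge is meant the IAO charge. The labelled atoms are C8, N7 and O3 of the nitrile oxide chain and C6 and C1 of the alkene; at them C8-C6 forms, O3-C1 forms, C6-C1 drops to a single bond and C8-N7 drops to a double bond, while N7-O3 is drawn single on both sides. Signs aside, the labelled atoms bear 0.15 e less charge at the transition state than at the reactant end of the path. Take 100 steps computed alike whose labelled atoms bear over 0.10 e less charge, signs aside, at the transition state: acetonitrile in the conductor-like model lowers the barrier in 31 of them, leaves it about the same in 36 and raises it in 33; this step is among the 36 with about the same barrier; in SMD acetonitrile leaves this step's barrier about the same.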